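In `COC(OC)[C:4]#[N+:8][N-:9][C:6](C)=[C:5](C)[CH3:1]>>COC(OC)/[CH:4]=[N:8]/[N:9]=[C:6](/C)[C:5](C)=[CH2:1]`, the nitrile carbon C4 of the reactant bears a dimethoxymethyl group and is triply bonded to N8, which carries a formal positive charge. N9 carries the formal negative charge and is bonded to C6. C6 bears a methyl group and is double-bonded to C5, and C5 bears two methyl groups, one of which is C1 with its hydrogen H1. As drawn, from left to right, this step is a [1,6] shift of hydrogen from a methyl group, cis to the dipole on the far carbon of the vinyl group, to the nitrile carbon of an N-vinyl nitrile imine, giving an azine. This shift is one of two rival steps of this nitrile imine, and this calculation does not show it to beat the other, ring closure to a 4H-pyrazole. Six atoms make up the chain from C1 through C5, C6, N9 and N8 to C4. The H1-C1 bond breaks and the H1-C4 bond forms. C1-C5 rises to a double bond, which makes C1 a methylene end, and C6-N9 rises to a double bond. C5-C6 drops to a single bond. N8-C4 is a double bond in the product, and C4 now bears the former H1 and the dimethoxymethyl group. The product has no formal charge on N8 or N9. Geometries from B3LYP-D3(BJ)/def2-SVP; on them electronic energies in the gas phase, barriers from the reactant at its lowest located minimum. 22.9 kcal/mol at M06-2X/def2-TZVP, 21.4 kcal/mol at ωB97M-V/def2-TZVP: this step's barrier moves by -1.5 kcal/mol between the two. Computed alike, 99 steps of its class show a median move of -1.9 kcal/mol; the middle eight tenths reach from -3.8 kcal/mol to -1.4 kcal/mol: this step lies inside that span. For a next step of this class computed alike, add the class's median to its barrier at M06-2X/def2-TZVP and allow 1.9 kcal/mol either way for the barrier at ωB97M-V/def2-TZVP: it held in eight of ten or more of these steps. If nothing is added, this step's barrier at M06-2X/def2-TZVP is 1.5 kcal/mol off the one at ωB97M-V/def2-TZVP; the sum with the median, 21.0 kcal/mol, is 0.4 kcal/mol off, within the allowance. This step is one of the 99 steps counted.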